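Which groups sit on the reacting carbons? The step as drawn is `C[C:6]([CH:8]=[CH2:9])=[CH2:4].CCOC(=O)[C:2]#[C:7]C(F)(F)F>>CCOC(=O)[C:2]1=[C:7](C(F)(F)F)[CH2:9][CH:8]=[C:6](C)[CH2:4]1`. In the alkyne `CCOC(=O)[C:2]#[C:7]C(F)(F)F`, C2 bears the ester group and C7 bears the trifluoromethyl group. In the diene `[CH2:9]=[CH:8][C:6](=[CH2:4])C`, C6 bears a methyl group and is bonded to the methylene end C4, while C8 bears a hydrogen and is bonded to the methylene end C9.

Which bonds must change? C9-C7 and C4-C2 form and close a six-membered ring. In that ring, C9-C8 and C6-C4 drop to single bonds, C8-C6 rises to a double bond, and C7-C2 drops to a double bond. As drawn, from left to right, this step is a Diels-Alder reaction with an alkyne as the dienophile. Turning an acyl group about its bond to the alkyne carbon can give more than one saddle point, and only one of them is given here, so its barrier is not shown to be the lowest; in a check of twelve reactions of ester and ketone alkynes (b3lyp-d3bj with def2-svp, three starts each, one group turned) two or three were found, the next about as high as the lowest on ten.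

What should the structures lead one to expect? The forecaster reasoned that the ester and trifluoromethyl groups would leave the triple bond electron-poor. It thought that the methyl group should make the diene slightly electron-rich, and that this pairing should ease the approach. The forecaster assumed that the diene must twist out of its resting form at a cost folded into the barrier. The forecaster judged alkynes to be somewhat less reactive than alkenes, so it expected a barrier toward the top of what activated partners show. For the reaction energy, the forecaster reasoned that two pi bonds would be traded for two strong single bonds, so the step should release a great deal of energy.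

How high is the saddle point? Here the level is ωB97M-V/def2-TZVP//B3LYP-D3(BJ)/def2-SVP in the gas phase, energies are told in electronic energy and a barrier is measured from the separated molecules, save where something else is named. The calculation arrives at a 13.5 kcal/mol barrier at ωB97M-V/def2-TZVP//B3LYP-D3(BJ)/def2-SVP in the gas phase, in electronic energy, above the separated molecules. The blind forecast of 19.0 kcal/mol for the barrier in electronic energy above the separated molecules at ωB97M-V/def2-TZVP//B3LYP-D3(BJ)/def2-SVP in the gas phase turned out 5.5 kcal/mol too high.

What happens to that figure when the kind of energy changes? The ladder starts with a 14.3 kcal/mol barrier at ωB97M-V/def2-TZVP//B3LYP-D3(BJ)/def2-SVP in the gas phase, in electronic energy with zero-point energy, above the separated molecules. The enthalpy of activation is the heat that must go in at constant pressure to carry the starting molecules up to the saddle point. The next rung is a 14.0 kcal/mol barrier at ωB97M-V/def2-TZVP//B3LYP-D3(BJ)/def2-SVP in the gas phase, in enthalpy, above the separated molecules. Going from electronic energy to enthalpy at B3LYP-D3(BJ)/def2-SVP in the gas phase moves the barrier, counted from the separated molecules, by 0.5 kcal/mol: the two values count as about the same. The rung above it is a 27.7 kcal/mol barrier at ωB97M-V/def2-TZVP//B3LYP-D3(BJ)/def2-SVP in the gas phase, in free energy (harmonic, 1 atm), above the separated molecules. Going from electronic energy to free energy (harmonic, 1 atm) at B3LYP-D3(BJ)/def2-SVP in the gas phase raises the barrier, counted from the separated molecules, by 14.2 kcal/mol. A separate treatment of the low modes yields a 28.4 kcal/mol barrier at ωB97M-V/def2-TZVP//B3LYP-D3(BJ)/def2-SVP in the gas phase, in free energy (low modes after Grimme, 1 atm), above the separated molecules. A change of standard state alone leaves a 25.8 kcal/mol barrier at ωB97M-V/def2-TZVP//B3LYP-D3(BJ)/def2-SVP in the gas phase, in free energy (harmonic, 1 M), above the separated molecules. With both changes in place, the calculation has a 26.5 kcal/mol barrier at ωB97M-V/def2-TZVP//B3LYP-D3(BJ)/def2-SVP in the gas phase, in free energy (low modes after Grimme, 1 M), above the separated molecules.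

From where is the climb counted? A second zero gives the computed climb as a 16.7 kcal/mol barrier at ωB97M-V/def2-TZVP//B3LYP-D3(BJ)/def2-SVP in the gas phase, in electronic energy, above the complex of the two partners. The same zero also carries an 18.2 kcal/mol barrier at ωB97M-V/def2-TZVP//B3LYP-D3(BJ)/def2-SVP in the gas phase, in free energy (low modes after Grimme, 1 M), above the complex of the two partners.

How far apart do the two zeros lie on the geometry level? Counted from the complex of the two partners the barrier in electronic energy at B3LYP-D3(BJ)/def2-SVP in the gas phase is 5.3 kcal/mol higher than counted from the separated molecules. The depth of the complex is no sharp number here: in a double-zeta basis close partners borrow each other's basis functions, and that lowers both the complex and the transition state by a few kcal/mol against the separated molecules.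

Where does the step lead? It ends in the ring `CCOC(=O)C1=C(C(F)(F)F)CC=C(C)C1`. The path has a reaction energy of -70.1 kcal/mol at ωB97M-V/def2-TZVP//B3LYP-D3(BJ)/def2-SVP in the gas phase, in electronic energy, between the minima at the two ends of the path. The geometry calculation has a reaction energy of -70.0 kcal/mol at B3LYP-D3(BJ)/def2-SVP in the gas phase, in electronic energy, between the minima at the two ends of the path. The free molecules give a reaction energy of -73.7 kcal/mol at ωB97M-V/def2-TZVP//B3LYP-D3(BJ)/def2-SVP in the gas phase, in electronic energy, between the separate, relaxed molecules of the two sides. The blind forecast of -45.0 kcal/mol for the reaction energy in electronic energy between the separate, relaxed molecules of the two sides at ωB97M-V/def2-TZVP//B3LYP-D3(BJ)/def2-SVP in the gas phase turned out 28.7 kcal/mol too high.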